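Two bonds have to be made in `C/[N+:4]([CH2-:7])=[CH:8]/C#N.N#CC[CH:1]=[CH2:5]>>C[N:4]1[CH2:7][C@@H:1](CC#N)[CH2:5][C@@H:8]1C#N`: C8-C5 forms and C7-C1 forms, and no pair of atoms bonded on the left is parted on the right. The step drawn here, read from left to right, is a 1,3-dipolar cycloaddition of an azomethine ylide to an alkene.

The ylide, `C/[N+:4]([CH2-:7])=[CH:8]/C#N`, is a chain of three heavy atoms, C7, N4 and C8. C7 is a methylene carbon with the formal negative charge, joined by a single bond to N4. N4 carries the formal positive charge and a methyl group, and a double bond ties it to C8. C8 bears one hydrogen and a cyano group; as drawn, that cyano group stands on the same side of the double bond as C7, with the methyl group on the opposite side. The reacting ends of this molecule are C7 and C8, each attached to N4.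

The alkene, `N#CC[CH:1]=[CH2:5]`, has its double bond between C1 and C5. C5 is a methylene end with two hydrogens. C1 has one hydrogen and a cyanomethyl group, whose cyano group is separated from C1 by a methylene carbon and takes no part in the bond changes. C5-C1 drops to a single bond, as does N4-C8 in the ylide.

The drawing shows one pairing of the ends: C7, the unsubstituted methylene, joins C1, which bears the cyanomethyl group, and C8, which bears the cyano group, joins C5, the methylene end of the alkene.

The product, `C[N:4]1[CH2:7][C@@H:1](CC#N)[CH2:5][C@@H:8]1C#N`, is a pyrrolidine: a new saturated five-membered ring of N4, C7, C1, C5 and C8, with the formal charges gone. N4 is now a neutral amine nitrogen bearing the methyl group, and C1 and C8 are ring carbons drawn as defined stereocentres.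

Barriers from the complex of the two partners, in electronic energy, in the gas phase, on geometries optimised at B3LYP-D3(BJ)/def2-SVP. This step's numbers are for its endo transition state. Counted from the separated molecules this step's barrier at B3LYP-D3(BJ)/def2-SVP is negative, -1.7 kcal/mol: the two first bind to a complex 9.0 kcal/mol below them, and the saddle point still lies below where they started; so the barriers here count from that complex. Keep basis-set superposition in mind: with a double-zeta basis, partners that sit close use each other's basis functions, so the complex and the saddle point both come out a few kcal/mol too low relative to the separated molecules. From B3LYP-D3(BJ)/def2-SVP to B3LYP-D3(BJ)/def2-TZVP this step's barrier goes from 7.3 kcal/mol to 9.1 kcal/mol: by +1.8 kcal/mol. In its class, 308 steps computed alike, the same change comes to +1.4 kcal/mol in the median and to between +0.8 kcal/mol and +1.9 kcal/mol in eight of ten: this step lies inside that span. For a next step of this class computed alike: add the class's median to the barrier at B3LYP-D3(BJ)/def2-SVP and allow for 0.6 kcal/mol: in eight of ten or more of these steps the sum lay that near the barrier at B3LYP-D3(BJ)/def2-TZVP. This step's own sum, 8.7 kcal/mol, misses its barrier at B3LYP-D3(BJ)/def2-TZVP by 0.4 kcal/mol: within the allowance; with nothing added the two barriers lie 1.8 kcal/mol apart; this step is one of the 308 steps counted.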